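Which groups sit on the reacting atoms of `C[C@@H:3]1[O:5][C:4](=O)[CH2:1][CH:8]=[C:2]1c1cccc(C(F)(F)F)c1>>C/[CH:3]=[C:2](\c1cccc(C(F)(F)F)c1)[CH:8]=[CH2:1].O=[C:4]=[O:5]`? C3 carries a methyl group and is bonded to the ring oxygen O5. Its neighbour C2 carries the aryl ring with the trifluoromethyl group, and C2 is doubly bonded to C8. C1 is a methylene group between C8 and the carbonyl carbon C4. The reactant is a six-membered cyclic ester.

What has to change on the way to the products? C1-C4 breaks and C3-O5 breaks. C1-C8 rises to a double bond, C2-C3 rises to a double bond, O5-C4 rises to a double bond, and C8-C2 drops to a single bond. As drawn, from left to right, this step is a retro-hetero-Diels-Alder loss of carbon dioxide from a 3,6-dihydro-2-pyranone to a diene.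

What should such a step cost? The forecaster reasoned that two sigma bonds would have to lengthen in concert with the shift of the pi electrons. It expected the aryl ring on C2 to conjugate with the developing diene and to lower the barrier slightly. And where should the step end? The forecaster reasoned that the step would trade the ring for a very stable carbon dioxide and an aryl-stabilized diene. It expected the step to run downhill in electronic energy.

Before any number, what exactly is being counted? Energies are given in electronic energy at ωB97M-V/def2-TZVP//B3LYP-D3(BJ)/def2-SVP in the gas phase, unless something else is named, and a barrier is counted from the reactant at its lowest located minimum.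

How high is the saddle point? The calculation finds a barrier in electronic energy above the reactant at its lowest located minimum at ωB97M-V/def2-TZVP//B3LYP-D3(BJ)/def2-SVP in the gas phase that comes to 42.3 kcal/mol. The blind forecast of 36.0 kcal/mol for the barrier in electronic energy above the reactant at its lowest located minimum at ωB97M-V/def2-TZVP//B3LYP-D3(BJ)/def2-SVP in the gas phase lies 6.3 kcal/mol under the calculated value.

Is that one figure the whole answer? The same saddle point can be quoted in other kinds of energy. Zero-point energy comes in first, and the climb comes out as a barrier in electronic energy with zero-point energy above the reactant at its lowest located minimum at ωB97M-V/def2-TZVP//B3LYP-D3(BJ)/def2-SVP in the gas phase that comes to 39.6 kcal/mol. The enthalpy of activation is the enthalpy of the saddle point minus that of the reactant, each made up of the electronic energy, the zero-point energy and the thermal terms. Enthalpy then stands at a barrier in enthalpy above the reactant at its lowest located minimum at ωB97M-V/def2-TZVP//B3LYP-D3(BJ)/def2-SVP in the gas phase that comes to 39.9 kcal/mol. What of free energy? This kind of energy brings a barrier in free energy (harmonic, 1 atm) above the reactant at its lowest located minimum at ωB97M-V/def2-TZVP//B3LYP-D3(BJ)/def2-SVP in the gas phase that comes to 40.3 kcal/mol. What happens when the low modes are treated apart? That treatment yields a barrier in free energy (low modes after Grimme, 1 atm) above the reactant at its lowest located minimum at ωB97M-V/def2-TZVP//B3LYP-D3(BJ)/def2-SVP in the gas phase that comes to 39.8 kcal/mol. One choice remains, the standard state. The harmonic treatment there yields a barrier in free energy (harmonic, 1 M) above the reactant at its lowest located minimum at ωB97M-V/def2-TZVP//B3LYP-D3(BJ)/def2-SVP in the gas phase that comes to 40.3 kcal/mol. The low-mode treatment there yields a barrier in free energy (low modes after Grimme, 1 M) above the reactant at its lowest located minimum at ωB97M-V/def2-TZVP//B3LYP-D3(BJ)/def2-SVP in the gas phase that comes to 39.8 kcal/mol.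

Where does the step lead? The path ends with a 1.8 kcal/mol reaction energy in electronic energy between the minima at the two ends of the path at ωB97M-V/def2-TZVP//B3LYP-D3(BJ)/def2-SVP in the gas phase. The same path carries a 1.1 kcal/mol reaction energy in electronic energy between the minima at the two ends of the path at B3LYP-D3(BJ)/def2-SVP in the gas phase. The calculation also has a 3.1 kcal/mol reaction energy in electronic energy between the separate, relaxed molecules of the two sides at ωB97M-V/def2-TZVP//B3LYP-D3(BJ)/def2-SVP in the gas phase. The blind forecast of -12.0 kcal/mol for the reaction energy in electronic energy between the separate, relaxed molecules of the two sides at ωB97M-V/def2-TZVP//B3LYP-D3(BJ)/def2-SVP in the gas phase lies 15.1 kcal/mol under the calculated value.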